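In `F[C:5](CCCC/[CH:3]=[CH:2]/[CH:8]=[CH2:9])=[CH2:7]>>F[C@:5]12CCCC[C@@H:3]1[CH:2]=[CH:8][CH2:9][CH2:7]2`, C5 carries a fluorine atom and is doubly bonded to the methylene end C7, while a chain of four methylene groups links C5 to C3. C3 is one end of the conjugated run of C3, C2, C8 and C9, and C9 is a methylene end at the other. Two bonds must form, C9-C7 and C3-C5. C2-C3 drops to a single bond, C9-C8 drops to a single bond, C7-C5 drops to a single bond, and C8-C2 rises to a double bond. The product `F[C@@:5]12[CH2:7][CH2:9][CH:8]=[CH:2][C@H:3]1CCCC2` holds two fused six-membered rings, with the fluorine atom on the fusion carbon C5.

As drawn, from left to right, this step is an intramolecular Diels-Alder reaction.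

The saddle point and the minima on both sides were optimised at B3LYP-D3(BJ)/def2-SVP, and the ring fusion at the saddle point is trans. Every other level discussed here is a single point on those geometries. How high is the barrier to this ring closure, what is the reaction energy, and how far do these numbers differ from level to level?

What follows is electronic energy at B3LYP-D3(BJ)/def2-SVP in the gas phase, with each barrier counted from the reactant at its lowest located minimum, wherever nothing else is named. For the geometry's own level, the calculation finds a barrier of 23.1 kcal/mol at B3LYP-D3(BJ)/def2-SVP in the gas phase, in electronic energy, above the reactant at its lowest located minimum. The step as a whole comes with a reaction energy of -42.4 kcal/mol at B3LYP-D3(BJ)/def2-SVP in the gas phase, in electronic energy, between the reactant and the product, each at its lowest located minimum.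

The first alternative keeps the basis set and names a different functional, and it yields a barrier of 29.8 kcal/mol at B3LYP/def2-SVP//B3LYP-D3(BJ)/def2-SVP in the gas phase, in electronic energy, above the reactant at its lowest located minimum. Its counterpart for the whole step is a reaction energy of -36.8 kcal/mol at B3LYP/def2-SVP//B3LYP-D3(BJ)/def2-SVP in the gas phase, in electronic energy, between the reactant and the product, each at its lowest located minimum. Going from B3LYP-D3(BJ)/def2-SVP to B3LYP/def2-SVP//B3LYP-D3(BJ)/def2-SVP, in electronic energy in the gas phase, raises the barrier, counted from the reactant at its lowest located minimum, by 6.7 kcal/mol.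

Now the basis sets, with the functional of the geometry's own level kept. One single point gives a barrier of 23.5 kcal/mol at B3LYP-D3(BJ)/6-31G(d)//B3LYP-D3(BJ)/def2-SVP in the gas phase, in electronic energy, above the reactant at its lowest located minimum, and its companion is a reaction energy of -42.2 kcal/mol at B3LYP-D3(BJ)/6-31G(d)//B3LYP-D3(BJ)/def2-SVP in the gas phase, in electronic energy, between the reactant and the product, each at its lowest located minimum. Going from B3LYP-D3(BJ)/def2-SVP to B3LYP-D3(BJ)/6-31G(d)//B3LYP-D3(BJ)/def2-SVP, in electronic energy in the gas phase, moves the barrier, counted from the reactant at its lowest located minimum, by 0.4 kcal/mol: the two values count as about the same. Another basis set gives a barrier of 26.7 kcal/mol at B3LYP-D3(BJ)/def2-TZVP//B3LYP-D3(BJ)/def2-SVP in the gas phase, in electronic energy, above the reactant at its lowest located minimum, paired with a reaction energy of -35.0 kcal/mol at B3LYP-D3(BJ)/def2-TZVP//B3LYP-D3(BJ)/def2-SVP in the gas phase, in electronic energy, between the reactant and the product, each at its lowest located minimum. Going from B3LYP-D3(BJ)/def2-SVP to B3LYP-D3(BJ)/def2-TZVP//B3LYP-D3(BJ)/def2-SVP, in electronic energy in the gas phase, raises the barrier, counted from the reactant at its lowest located minimum, by 3.6 kcal/mol.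

What remains is a further functional, taken with two basis sets. The first pairing stands at a barrier of 25.5 kcal/mol at M06-2X/6-31G(d)//B3LYP-D3(BJ)/def2-SVP in the gas phase, in electronic energy, above the reactant at its lowest located minimum, alongside a reaction energy of -48.6 kcal/mol at M06-2X/6-31G(d)//B3LYP-D3(BJ)/def2-SVP in the gas phase, in electronic energy, between the reactant and the product, each at its lowest located minimum. Going from B3LYP-D3(BJ)/def2-SVP to M06-2X/6-31G(d)//B3LYP-D3(BJ)/def2-SVP, in electronic energy in the gas phase, raises the barrier, counted from the reactant at its lowest located minimum, by 2.4 kcal/mol. The second pairing stands at a barrier of 26.8 kcal/mol at M06-2X/6-311+G(d,p)//B3LYP-D3(BJ)/def2-SVP in the gas phase, in electronic energy, above the reactant at its lowest located minimum, alongside a reaction energy of -44.6 kcal/mol at M06-2X/6-311+G(d,p)//B3LYP-D3(BJ)/def2-SVP in the gas phase, in electronic energy, between the reactant and the product, each at its lowest located minimum. Going from B3LYP-D3(BJ)/def2-SVP to M06-2X/6-311+G(d,p)//B3LYP-D3(BJ)/def2-SVP, in electronic energy in the gas phase, raises the barrier, counted from the reactant at its lowest located minimum, by 3.7 kcal/mol.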